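The first glance goes to the two hydrogens in `COC[NH+:7](COC)[BH3-:1].O=[C:3]=[O:9]>>COC[N:7](COC)[BH2:1].O=[CH:3][OH:9]`: H1 on boron and H7 on nitrogen. The step drawn here, read from left to right, is a transfer of two hydrogens from an amine borane to carbon dioxide. Partner A is `[BH3-:1][NH+:7](COC)COC`, which bears B1, H1, N7 and H7, and partner B is `O=[C:3]=[O:9]`, which bears C3 and O9. On the right of the drawing the former H1 sits on C3 and the former H7 sits on O9. So H7-N7 and B1-H1 break, while H1-C3 and H7-O9 form.

The forecaster reasoned that the two methoxymethyl groups would ease the move of H7 and hinder the move of H1. It thought these two effects would largely cancel. The forecaster argued that partner B should be a demanding target because the linear molecule would have to bend. The cost of bringing two molecules together was expected to add to the barrier. The forecaster concluded that these costs would put the barrier in a fairly demanding range.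

For the geometry, the forecaster pictured the move of H1 to C3 running ahead. It reasoned that charge on oxygen would then pull H7 across. That should leave H7-N7 only modestly stretched at the transition state. H7-O9 should still be long there. The forecaster concluded that the transition state would sit near the middle of the path.

Now to the calculation, one hydrogen at a time. The saddle point has a single imaginary frequency of 1115i cm-1. Of the stretching of the four forming and breaking bonds in the imaginary mode, H7-O9 makes up 45%, and of the stretching of the four forming and breaking bonds in the imaginary mode, H7-N7 makes up 44%.

Start on the nitrogen side, where H7 leaves. The reactant has an H7-N7 distance of 1.03 Å at the reactant end of the path, and the saddle point has an H7-N7 distance of 1.24 Å at the transition state. The forecast of 1.10 Å for H7-N7 turned out 0.14 Å too short.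

Next comes the oxygen side, where H7 arrives. The optimised structure has an H7-O9 distance of 1.26 Å, on the way to an H7-O9 distance of 0.99 Å at the product end of the path. The blind forecast of 1.62 Å for H7-O9 at the transition state turned out 0.36 Å too long.

The second hydrogen travels from boron to carbon. It starts from a B1-H1 distance of 1.23 Å at the reactant end of the path, and the saddle point has a B1-H1 distance of 1.54 Å at the transition state. On the carbon side the structure has an H1-C3 distance of 1.24 Å, on the way to an H1-C3 distance of 1.12 Å at the product end of the path.

Lengths are one measure, and bond orders are another; here by bond order is meant the Wiberg bond order in the IAO basis, by charge the IAO charge, at B3LYP-D3(BJ)/def2-SVP. H7-N7 has covered 45% of the way to its product bond order at the transition state, and H7-O9 has covered 51% of the way to its product bond order. B1-H1 has covered 67% of the way to its product bond order, and H1-C3 has covered 67% of the way to its product bond order. On average the four forming and breaking bonds stand at 58% of their change in bond order. The blind forecast that the transition state would be central holds: the transition state is central. Along the path the bonds change in one stage.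

That leaves the energy. Unless something else is named, barriers are counted from the separated molecules and given in free energy (harmonic, 1 atm), in the gas phase, at ωB97M-V/def2-TZVP//B3LYP-D3(BJ)/def2-SVP. The overall step comes to a reaction energy of -3.7 kcal/mol at ωB97M-V/def2-TZVP//B3LYP-D3(BJ)/def2-SVP in the gas phase, in free energy (harmonic, 1 atm), between the separate, relaxed molecules of the two sides.

What does it cost to bring each partner to its transition-state shape? Partner A takes an electronic distortion energy of partner A of 44.1 kcal/mol at B3LYP-D3(BJ)/def2-SVP in the gas phase. Partner B takes an electronic distortion energy of partner B of 41.0 kcal/mol at B3LYP-D3(BJ)/def2-SVP in the gas phase. The pair then has an electronic interaction energy of -70.0 kcal/mol between the two distorted partners at the transition state at B3LYP-D3(BJ)/def2-SVP in the gas phase. The 44.1 kcal/mol of electronic energy to distort partner A, the 41.0 kcal/mol of electronic energy to distort partner B and the electronic interaction energy of -70.0 kcal/mol between them add up to the barrier of 15.1 kcal/mol in electronic energy above the separated molecules at B3LYP-D3(BJ)/def2-SVP in the gas phase.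

Free energy is the last question. The calculation gives a barrier of 31.6 kcal/mol at ωB97M-V/def2-TZVP//B3LYP-D3(BJ)/def2-SVP in the gas phase, in free energy (harmonic, 1 atm), above the separated molecules. The blind forecast of 34.0 kcal/mol for the barrier in free energy (harmonic, 1 atm) above the separated molecules at ωB97M-V/def2-TZVP//B3LYP-D3(BJ)/def2-SVP in the gas phase turned out 2.4 kcal/mol too high.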